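The forecaster could see the two drawn structures, the list of bonds that change, and the level and medium of the calculation; it could see no energy, no distance and no bond order. The reactant `N[CH:4](C[CH:7]=[O:1])[OH:3]` carries on C4 an amino group, the hydroxyl group made of O3 and H3, and the hydrogen H4. A methylene group joins C4 to the aldehyde carbon C7, which is doubly bonded to O1. In the product `N[C:4](C[CH2:7][OH:1])=[O:3]` both hydrogens sit at the other side of the molecule. C4-H4 breaks and C7-H4 forms. O3-H3 breaks and O1-H3 forms. C4-O3 rises to a double bond, and C7-O1 drops to a single bond. The six atoms C4, H4, C7, O1, H3 and O3 make up the ring of the transition state.

The forecaster reasoned that the lone pair of the amino group would make H4 more hydridic and would stabilise the growing carbonyl character at O3. It reasoned that this should bring the barrier below that of a donor carbon without nitrogen. The forecaster judged the aldehyde carbon to be a good acceptor, and it thought that the proton arriving at O1 would make it a better one. The forecaster held that the step would still be demanding, because two bonds to hydrogen would break at once and the ring would have to fold around the three-carbon tether. From these opposing arguments the forecaster inferred its guess for the barrier. For the proton, the forecaster assumed that a transfer from oxygen to oxygen would respond quickly to the shifting charge, and it thought that the hydride part would be the slow one. O3-H3 and O1-H3 were therefore expected to be nearly balanced at the transition state, with O1-H3 expected to be slightly the longer. With both hydrogens pictured at the middle of their transfers, the forecaster concluded that the transition state would be central.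

The geometry comes before the energies. The calculation gives, at the saddle point, C7-H4 at 1.46 Å and O1-H3 at 1.68 Å and C4-H4 at 1.60 Å and O3-H3 at 1.01 Å at the transition state. For the electronic description, the charges are IAO charges and the bond orders are of Wiberg's kind, in the IAO basis, at B3LYP-D3(BJ)/def2-SVP on the data set's geometries. On the hydrogen between the two carbons: C4-H4 stands at 62% of its change in bond order at the transition state, and C7-H4 stands at 48% of its change in bond order. On the hydrogen between the two oxygens: O3-H3 stands at 15% of its change in bond order, and O1-H3 stands at 14% of its change in bond order. Within the ring, C4-H4 is further along than O3-H3 at the transition state, and C7-H4 is further along than O1-H3 at the transition state. The forecaster's guess of a quick proton and a slow hydride does not hold: it is the proton that lags. Over the whole set, on average the four forming and breaking bonds stand at 35% of their change in bond order at the transition state. The calculation also gives a synchronicity of 0.61 at the transition state. The charges it assigns to the two hydrogens are -0.05 e on H4 at the transition state and 0.35 e on H3.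

The next question is how high the saddle point stands. As a convention, unless something else is named, an energy here is an electronic energy at B3LYP-D3/TZVP in the gas phase, and a barrier is counted from the reactant as the data set optimised it on its own. The energies are the RGD1 data set's own, at B3LYP-D3/TZVP; the set assigned the saddle point to this reaction with a trained classifier and reports no path followed from it at a DFT level; bond orders and charges are ours, at B3LYP-D3(BJ)/def2-SVP on the data set's geometries. For the forward direction the calculation gives a barrier of 48.5 kcal/mol in electronic energy at B3LYP-D3/TZVP in the gas phase (above the reactant as the data set optimised it on its own). Between the two sides it gives a reaction energy of -20.1 kcal/mol in electronic energy at B3LYP-D3/TZVP in the gas phase (between the molecules of the two sides, each as the data set optimised it on its own). For the way back it gives a reverse barrier of 68.5 kcal/mol in electronic energy at B3LYP-D3/TZVP in the gas phase (above the product as the data set optimised it on its own).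

The verdicts are taken item by item. On the height of the saddle point: the blind forecast of 33.0 kcal/mol for the barrier in electronic energy at B3LYP-D3/TZVP in the gas phase (above the reactant as the data set optimised it on its own) came out 15.5 kcal/mol too low. On the position of the transition state: the blind forecast that the transition state would be central does not hold: this is an early transition state. On the forming bond of the proton: the blind forecast of 1.22 Å for O1-H3 at the transition state came out 0.46 Å too short. On its breaking bond: the forecast of 1.18 Å for O3-H3 came out 0.17 Å too long.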